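The methoxy member: `O=[C:9]=[C:5](F)F.CO[C:1]#[CH:7]>>CO[C:1]1=[CH:7][C:5](F)(F)[C:9]1=O`. The chloro member: `O=[C:9]=[C:5](F)F.Cl[C:1]#[CH:7]>>O=[C:9]1[C:5](F)(F)[CH:7]=[C:1]1Cl`.

Each of the two reactions drawn here, read from left to right, is a [2+2] cycloaddition of a ketene with an alkyne to a cyclobutenone.

Same in both: the ketene, with C9 double-bonded to its oxygen and to C5, and two fluorines on C5. Same too: the alkyne skeleton, C1 triple-bonded to C7, with one hydrogen on C7. Two bonds form in each reaction, C5-C7 and C9-C1. Nothing breaks outright as drawn: C5-C9 drops to a single bond, and C1-C7 goes from triple to double. The one group that changes sits on C1: a methoxy group, attached through its oxygen, in the methoxy member, and a chlorine atom in the chloro member. Note for later: C1 is itself a reacting atom, one end of the new C9-C1 bond. Each product is a four-membered ring of C1, C7, C5 and C9, a cyclobutenone with its ketone at C9, and the varied group stays on C1, right beside that ketone carbon.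

Which barrier is the lower is said only for gaps over 1.0 kcal/mol; the barriers are given in electronic energy, in the gas phase; one set of geometries, from B3LYP-D3(BJ)/def2-SVP, serves both levels; the zero of both barriers is the separated molecules.

At B3LYP/def2-SVP the calculation gives 8.1 kcal/mol for the methoxy member and 12.5 kcal/mol for the chloro member; the methoxy member's is the lower by 4.4 kcal/mol.

The methoxy member's barrier stands at 2.8 kcal/mol and the chloro member's at 7.9 kcal/mol at B3LYP-D3(BJ)/def2-SVP, a gap of 5.1 kcal/mol with the methoxy member as the lower.

Set against B3LYP/def2-SVP, B3LYP-D3(BJ)/def2-SVP moves the methoxy member's barrier by -5.3 kcal/mol and the chloro member's by -4.6 kcal/mol; with its sign, as the chloro member's barrier less the methoxy member's, the gap reads +4.4 kcal/mol and then +5.1 kcal/mol: a move of 0.7 kcal/mol.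

Over 66 counted pairs, made of 59 reactions of this class, barriers move by 5.9 kcal/mol in the median, gaps by 1.1 kcal/mol, each taken without its sign; in eight of ten pairs the gap moves by 1.9 kcal/mol at most; counted over the 53 pairs whose gap is called at B3LYP/def2-SVP: the same order at B3LYP-D3(BJ)/def2-SVP in 51, the other order in none, too close to call in 2; the count takes in this pair too.

Where a further pair of the class comes in, the gap at B3LYP-D3(BJ)/def2-SVP is usually found within 1.9 kcal/mol of the gap at B3LYP/def2-SVP; the barriers themselves move at least twice as far: 5.9 kcal/mol in the median against 1.1 kcal/mol; the 1.9 kcal/mol comes from the spread of the gaps' moves and says nothing of the error of either level.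

Worked on this pair: a move of 0.7 kcal/mol, within the allowance of 1.9 kcal/mol; and the order stands: the lower barrier is the methoxy member's at B3LYP/def2-SVP and at B3LYP-D3(BJ)/def2-SVP.

How often such an estimate holds was counted on some computed cases of the class; for further cases it may hold less often.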